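`[H]/N=[C:7](\[C-:3]=[O+:1]\[H])[CH2:8]C=C`

The bonds to be made and broken lie among C3, C7 and C8 in this reaction: `[H]/N=[C:7](\[C-:3]=[O+:1]\[H])[CH2:8]C=C>>C=C[CH2:8][C:3]([OH:1])=[C:7]=N`. The steps classed with this one are steps that start from one molecule, taken from a public data set and computed anew; they share one pattern of bonds with it: a carbon-carbon bond forms, a carbon-carbon bond breaks, a carbon-carbon single bond becomes a double bond and a carbon-oxygen double bond becomes a single bond. For the class it counts which bonds change and which of them share an atom, nothing else in the molecule; no member has more than 10 non-hydrogen atoms.

The reactant is an open chain with an imine at its centre. C7 is the imine carbon: it has a double bond to a nitrogen bearing one hydrogen, and single bonds to C3 and to C8. C8 is a methylene carbon that also bears a vinyl group. C3 is drawn with a formal negative charge and has two neighbours, C7 and O1. O1 is joined to C3 by a double bond, bears one hydrogen and carries a formal positive charge. C8-C3 forms and C8-C7 breaks in the same step. C3-O1 drops to a single bond, and C3-C7 rises to a double bond. At the saddle point C3, C7 and C8 make up a three-membered ring, and O1 lies outside it. The product is a ketenimine with no formal charges: C3 now bears a hydroxy group, the allyl chain and a double bond to C7, and C7 has two double bonds, one to C3 and one to nitrogen.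

In this class one molecule passes through the saddle point; its barriers here are measured from the minimum at the reactant end of the path, at B3LYP-D3(BJ)/def2-SVP, gas phase, on that level's own geometries and harmonic frequencies. No vibration is ever at rest; what all of them keep at absolute zero is the zero-point energy, and its change enters the barrier. This step's barrier goes from 23.0 kcal/mol in electronic energy to 21.2 kcal/mol with zero-point energy: by -1.8 kcal/mol. Counted over 46 of the class's steps, the correction has a median of -1.1 kcal/mol; the middle four fifths reach from -1.9 kcal/mol to -0.7 kcal/mol; the step told here lies inside that range. For a further step of the class: its electronic barrier less 1.1 kcal/mol, margin 0.8 kcal/mol: enough in at least four of five counted steps. 23.0 kcal/mol less 1.1 kcal/mol leaves 21.9 kcal/mol; computed: 21.2 kcal/mol; the gap, 0.7 kcal/mol, lies inside the margin.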